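The bonds to be made and broken are read from `O=[N+]([O-])[C@H]1[C@H](C(F)(F)F)[C@@H:7]2[CH:3]=[CH:1][C@H:2]1[N:9]=[N:6]2>>O=[N+]([O-])[C@H]1[C@H](C(F)(F)F)[CH:7]=[CH:3][CH:1]=[CH:2]1.[N:9]#[N:6]`: C2-N9 and N6-C7 break, and no pair of unbonded atoms is joined. As drawn, from left to right, this step is a retro-Diels-Alder loss of dinitrogen from the bicyclic adduct of an azine and an alkene. The reactant `O=[N+]([O-])[C@H]1[C@H](C(F)(F)F)[C@@H:7]2[CH:3]=[CH:1][C@H:2]1[N:9]=[N:6]2` is a bicycle of eight ring atoms, with C2 and C7 as its bridgeheads. Three bridges of two atoms each join them: N9-N6, drawn as a double bond; C3-C1, also drawn double, with C1 on C2 and C3 on C7; and a pair of saturated carbons. The saturated carbon bonded to C2 bears a nitro group, with its formally positive nitrogen and formally negative oxygen, and the saturated carbon bonded to C7 bears a trifluoromethyl group. C2 and C7 each carry one hydrogen and no other substituent, and N9 and N6 carry none. In the product `O=[N+]([O-])[C@@H]1[CH:2]=[CH:1][CH:3]=[CH:7][C@H]1C(F)(F)F`, a six-membered ring, C2-C1 and C7-C3 rise to double bonds and C3-C1 drops to a single bond, leaving C2 and C7 each with one hydrogen and no nitrogen. N9 and N6 depart as dinitrogen, `[N:9]#[N:6]`, in which N9-N6 rises to a triple bond. On geometries from B3LYP-D3(BJ)/def2-SVP throughout: electronic energies in the gas phase, with barriers from the reactant at its lowest located minimum. This step's barrier reads 5.5 kcal/mol at B3LYP-D3(BJ)/def2-SVP and 8.7 kcal/mol at ωB97M-V/def2-TZVP, a move by +3.2 kcal/mol. In its class, 376 steps computed alike, the same change comes to +3.3 kcal/mol in the median and to between +2.8 kcal/mol and +3.8 kcal/mol in eight of ten: this step lies inside that span. What carries over to a next step computed alike is the barrier at B3LYP-D3(BJ)/def2-SVP plus the class's median, with an allowance of 0.5 kcal/mol, as an estimate of the barrier at ωB97M-V/def2-TZVP: in the class itself that held for eight of ten or more of the steps. This step's own barriers, 5.5 kcal/mol at B3LYP-D3(BJ)/def2-SVP and 8.7 kcal/mol at ωB97M-V/def2-TZVP, differ by 3.2 kcal/mol; once the median is added the distance is 0.1 kcal/mol (the sum: 8.8 kcal/mol): within the allowance. This step does not belong to the 376 steps counted.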